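Look at what sits on the four-membered ring in this reaction: `CC[C@@H:4]1[C:5](=O)[C:3](OC)=[C:6]1OC>>CC/[CH:4]=[C:6](\OC)[C:3](OC)=[C:5]=O`. The step drawn here, read from left to right, is an electrocyclic ring opening of a cyclobutenone to a vinylketene. What does C4 carry? It has an ethyl group and one hydrogen, and it is the one saturated carbon of the ring. Next to it stands C5, the ketone carbon, with its oxygen doubly bonded. And what about the other two ring atoms? C3 and C6 share the ring's double bond, and each of them bears a methoxy group. Going round the ring, you meet C4, C5, C3 and C6 in that order, and C6 is bonded back to C4. Which bond goes? C5-C4 breaks, and the ring opens to the chain `CC/[CH:4]=[C:6](\OC)[C:3](=[C:5]=O)OC`. What is new in that chain? C5-C3 rises to a double bond, and C5 now has a double bond on each side, one to C3 and one to its oxygen. C6-C4 rises to a double bond, and C3-C6 drops to a single bond between the two.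

Both barriers are electronic energies in the gas phase, counted from the minimum at the reactant end of the path, on geometries from B3LYP-D3(BJ)/def2-SVP. At B3LYP-D3(BJ)/def2-SVP this step's barrier is 27.3 kcal/mol, at B3LYP-D3(BJ)/def2-TZVP 25.3 kcal/mol: a move by -2.0 kcal/mol. That move has a median of -1.4 kcal/mol in its class (96 steps computed alike) and runs from -1.9 kcal/mol to -1.1 kcal/mol in eight of ten: this step lies under the lower end of that span. A next step of this class computed alike: its barrier at B3LYP-D3(BJ)/def2-SVP plus the class's median, give or take 0.5 kcal/mol, is what to expect at B3LYP-D3(BJ)/def2-TZVP: it held in eight of ten or more of these steps. This step itself: 27.3 kcal/mol at B3LYP-D3(BJ)/def2-SVP against 25.3 kcal/mol at B3LYP-D3(BJ)/def2-TZVP, 2.0 kcal/mol apart; with the median added 25.9 kcal/mol, 0.6 kcal/mol apart: outside the allowance. The 96 steps counted include this step.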